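`[Rh+2:1]<-1<-2<-3<-4(<-[cH-]5[cH]1[cH]2[cH]4[cH]35)([O:4]C(C(C)(C)C)=[O:6])<-[n:3]1c(-c2cscc2)cc(cc1-c1cccc(C)[cH:5]1)-c1oc(Cl)cc1`

Beside the metal we find a pyridine nitrogen, N3, and a carboxylate oxygen, O4, and we write the whole step on the board: `[Rh+2:1]<-1<-2<-3<-4(<-[cH-]5[cH]1[cH]2[cH]4[cH]35)([O:4]C(C(C)(C)C)=[O:6])<-[n:3]1c(-c2cscc2)cc(cc1-c1cccc(C)[cH:5]1)-c1oc(Cl)cc1>>[Rh+2:1]<-1<-2<-3<-45(<-[cH]6[cH-]4[cH]1[cH]3[cH]26)(<-[n:3]1c(cc(cc1-c1ccsc1)-c1oc(Cl)cc1)-c1[c:5]5c(C)ccc1)<-[O:4]=C([OH:6])C(C)(C)C`. Arrows mark atoms through which ligands lend electrons to the metal, and arrows from neighbouring carbons stand for one side-on hold. Energies and coordinates rest on the neural network potential OrbMol v2. In the starting complex Rh1 bears cyclopentadienyl and pivalate. We follow the pyridine ring at N3 and find a thiophene ring, a chlorofuran ring and a methylated benzene ring on it. In that benzene ring, C5 holds H5 and sits between the carbon bonded to the pyridine ring and the carbon bearing the methyl group. What happens here is a carbon-hydrogen cleavage at rhodium in which a bound carboxylate takes the hydrogen. In the drawing Rh1-C5 and H5-O6 form while C5-H5 breaks. In the end form, Rh1, N3 and C5 sit in a five-membered ring, and the acid remains on the metal through O4. This is one step of the cycle, from a complex treated as already formed. What do we leave outside the step? Opening the carboxylate chelate comes before this step and is not in the barrier. What does the drawing hide about C5 at the outset? At the start C5 is within reach of Rh1, a contact that is not drawn. How does the metal take hold of this carbon? In the first minimum Rh1-C5 is 2.48 Å, at the transition state 2.19 Å, in the second minimum 2.02 Å. How does the hydrogen travel from C5 to O6? C5-H5 is 1.08 Å in the first minimum and 1.27 Å in the transition structure. H5-O6 passes from 1.39 Å at the saddle to 0.98 Å in the second minimum. The angle C5-H5-O6 measures 167° in the transition state. What happens around the metal meanwhile? Rh1-O4 moves from 2.04 Å through 2.08 Å at the transition state to 2.15 Å. The angle O4-Rh1-C5 measures 98° in the transition state. The angle N3-Rh1-C5 runs from 79° at the saddle point to 80° in the second minimum. What charge do we assign to the whole complex? The whole is a singly charged cation, taken without a counterion. Now we turn to the energies. OrbMol v2 imitates ωB97M-V/def2-TZVPD, and a small network taught at that level on like steps corrected the electronic energies. Zero-point energy is not part of the electronic energies, and a hydrogen moves in this step. The measure is gas-phase electronic energy, from the starting form. We read off an activation barrier of 10.3 kcal/mol. The barrier belongs to one starting conformer. The end lies 8.2 kcal/mol below the start. We finish the board with a return barrier of 18.5 kcal/mol.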